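`C[C:7]1=[C:5](C(F)(F)F)[C@H:4]2CC[C@@H:2]1[C:1]2=[O:3]>>C[C:7]1=[CH:2]CC[CH:4]=[C:5]1C(F)(F)F.[C-:1]#[O+:3]`

`C[C:7]1=[C:5](c2cccc(F)c2)[C@@H:4]2CC[C@H:2]1[C:1]2=[O:3]>>C[C:7]1=[CH:2]CC[CH:4]=[C:5]1c1cccc(F)c1.[C-:1]#[O+:3]`

As drawn, from left to right, either reaction is a cheletropic loss of carbon monoxide from a cyclic ketone to a diene.

One group is swapped between the two starting ketones: C5 carries a trifluoromethyl group in the trifluoromethyl member and a 3-fluorophenyl ring in the 3-fluorophenyl member. Every other atom is the same. Each ketone is a bridged bicycle with seven carbons in its ring framework. The bridgehead carbons are C2 and C4, and three bridges join them. The carbonyl carbon C1, with its oxygen O3, is a bridge of one atom. Two methylene groups make up the second bridge. The third bridge is the double bond between C5 and C7, with C7 bonded to C2 and carrying a methyl group, and C5 bonded to C4.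

In both members two bonds break, C4-C1 and C2-C1, and no bond forms between atoms that were apart. C1 and O3 stay joined, their double bond rising to a triple bond, and leave as carbon monoxide. The other product is a six-membered ring: C4-C5 rises to a double bond, C7-C2 rises to a double bond, and C5-C7 drops to a single bond. This gives a diene with the methyl group and the changed group on neighbouring carbons.

The changed group stands on C5, which has no breaking bond of its own. C5 is directly bonded to C4, an atom that loses its bond to C1.

No structure is optimised anew for the other kind of energy: geometries and harmonic frequencies are those of B3LYP-D3(BJ)/def2-SVP; for either member a barrier is the height above the reactant at its lowest located minimum; which barrier is the lower is said only for gaps over 1.0 kcal/mol; the barriers are given at B3LYP-D3(BJ)/def2-SVP, in the gas phase, all of them; 298.15 K and 1 atm, ideal gas, are the conditions of the free energies.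

In electronic energy one finds a barrier of 35.4 kcal/mol for the trifluoromethyl member and of 36.5 kcal/mol for the 3-fluorophenyl member; the trifluoromethyl member's is the lower by 1.1 kcal/mol.

The trifluoromethyl member comes to a barrier of 32.4 kcal/mol in free energy, the 3-fluorophenyl member to one of 33.0 kcal/mol; with 0.6 kcal/mol between the two, the barriers are too close to call.

Between electronic energy and free energy the two barriers move by -3.0 kcal/mol (the trifluoromethyl member) and -3.5 kcal/mol (the 3-fluorophenyl member): the gap (the 3-fluorophenyl member's barrier less the trifluoromethyl member's) goes from +1.1 kcal/mol to +0.6 kcal/mol and so moves by 0.5 kcal/mol.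

Taking the counted pairs of the class together, 320 pairs of 264 reactions, the sizes of the moves have these medians: 3.0 kcal/mol for a barrier, 0.3 kcal/mol for a gap; for eight of ten gaps the move is 0.8 kcal/mol or less; the order that is called in electronic energy, in 131 pairs, stands in free energy in 111, is turned round in none and is too close to call in 20; this pair is among those counted.

If a further pair of this class is in question, what the gap is in electronic energy serves as the estimate in free energy, and eight of ten stay within 0.8 kcal/mol of that; a barrier by itself moves by 3.0 kcal/mol in the median, at least twice as far as a gap (0.3 kcal/mol); what is counted is what the change of the kind of energy does to a pair's gap, not the error of the harmonic treatment.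

With 0.5 kcal/mol, the move of this pair's gap lies within the allowance of 0.8 kcal/mol; and the order that is called in electronic energy cannot be called in free energy.

How often such an estimate holds was counted on some computed cases of the class; for further cases it may hold less often.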